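How high is the barrier for the loss of sulfur dioxide from `O=[N+]([O-])[C@@H]1C=CCS1(=O)=O`, how long are the two breaking bonds at the transition state, and where on the path does that transition state stand?

On seeing the structures, the forecaster thought that the five-membered ring would give up its sulfur dioxide unit in one concerted motion. The labelled ring `O=[N+]([O-])[C@@H:6]1[CH:8]=[CH:3][CH2:5][S:9]1(=O)=O` holds S9 between C6 and C5, with the double bond between C8 and C3. C6 carries the nitro group, and S9 carries two oxygens. The bonds C6-S9 and C5-S9 break in this step. C6-C8 and C3-C5 each rise to a double bond, and C8-C3 drops to a single bond. The products are the diene `C=C/C=C/[N+](=O)[O-]` and sulfur dioxide, `O=S=O`.

The forecaster pictured the electrons of the ring double bond shifting outward into the two new double bonds. It reasoned that the nitro group would make C6 the more substituted and more polarized of the two carbons on sulfur. The forecaster concluded that C6-S9 should be the weaker bond and should stretch further than C5-S9 at the transition state. Both bonds were expected to be far longer there than in the reactant, with the sulfur dioxide still clearly attached. The forecaster argued that the developing C6-C8 double bond would stand in conjugation with the nitro group and should ease the transition state. The gain of a conjugated diene was thought to help further. It also reasoned that withdrawal of electron density from C6 would work against this, so the lowering should stay moderate. The barrier was expected to lie somewhat below that of the bare ring. The forecaster judged that the transition state would stand roughly midway between reactant and products, neither very early nor late.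

Now to the calculation. Its saddle point has a single imaginary frequency of 303i cm-1. Of the stretching of the two breaking bonds in the imaginary mode, C5-S9 makes up 64%. The bond on the nitro-bearing carbon runs from a C6-S9 distance of 1.88 Å at the reactant end of the path to a C6-S9 distance of 2.38 Å at the transition state. The forecast of 2.55 Å for C6-S9 was 0.17 Å too long. The bond on the other side of the sulfur runs from a C5-S9 distance of 1.84 Å at the reactant end of the path to a C5-S9 distance of 2.21 Å at the transition state. The forecast of 2.30 Å for C5-S9 was 0.09 Å too long, which counts as a hit. Side by side, C6-S9 at the transition state, 2.38 Å, is longer than C5-S9, 2.21 Å.

The electronic picture comes next, and by bond order is meant the Wiberg bond order in the IAO basis, by charge the IAO charge, at B3LYP-D3(BJ)/def2-SVP. The sulfur atom passes from 1.91 e on S9 at the reactant end of the path to 1.56 e on S9 at the transition state. The neighbouring ring carbon with the nitro group passes from -0.26 e on C6 at the reactant end of the path to -0.16 e on C6 at the transition state. Its counterpart passes from -0.44 e on C5 at the reactant end of the path to -0.32 e on C5 at the transition state. The two breaking bonds show a bond order of 0.29 for C6-S9 and a bond order of 0.41 for C5-S9. Along the four carbons, the saddle point has a bond order of 1.34 for C6-C8, a bond order of 1.33 for C3-C5 and a bond order of 1.52 for C8-C3. Along the path the bonds change in one stage. C6-S9 has covered 57% of the way to its product bond order at the transition state, and C5-S9 has covered 46% of the way to its product bond order. On average the two breaking bonds stand at 51% of their change in bond order, with a synchronicity of 0.89 at the transition state. The blind forecast that the transition state would be central holds: the saddle point is central.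

That leaves the energies, and energies are given in electronic energy at ωB97M-V/def2-TZVP//B3LYP-D3(BJ)/def2-SVP in the gas phase, unless something else is named, and a barrier is counted from the reactant at its lowest located minimum. For the whole step the calculation has a reaction energy in electronic energy between the separate, relaxed molecules of the two sides at ωB97M-V/def2-TZVP//B3LYP-D3(BJ)/def2-SVP in the gas phase that comes to 9.1 kcal/mol. Reaching the saddle point takes a barrier of 30.7 kcal/mol in electronic energy above the reactant at its lowest located minimum at ωB97M-V/def2-TZVP//B3LYP-D3(BJ)/def2-SVP in the gas phase. The blind forecast of 29.0 kcal/mol for the barrier in electronic energy above the reactant at its lowest located minimum at ωB97M-V/def2-TZVP//B3LYP-D3(BJ)/def2-SVP in the gas phase was 1.7 kcal/mol too low, which counts as a hit.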